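An acetyl group on an enol oxygen, a ketone carbonyl and a pyridine ring are the groups that stand at or beside the reacting atoms in `C[C:1](=O)[O:7]/[CH:9]=[CH:4]\[C:6](c1ccccn1)=[O:8]>>C[C:1](=O)[O:8]/[C:6](c1ccccn1)=[CH:4]\[CH:9]=[O:7]`. The step drawn here, read from left to right, is a 1,5-shift of an acyl group between the two oxygens of an enol ester of a 1,3-dicarbonyl compound. C1 is the carbonyl carbon of the acetyl group: it bears a methyl group and an unlabelled carbonyl oxygen, and its third neighbour is O7. O7 is the ester oxygen, bonded to C1 on one side and to C9 on the other. C9 bears one hydrogen and is doubly bonded to C4, which also bears one hydrogen. C4 is singly bonded to C6, the ketone carbon. C6 carries the doubly bonded oxygen O8 and the pyridine ring, attached through the ring carbon next to the ring nitrogen. O7 and C6 stand cis across the double bond between C9 and C4. One bond forms and one breaks: O8-C1 forms and O7-C1 breaks. The other four bonds change order: C6-C4 rises to a double bond, C9-O7 rises to a double bond, O8-C6 drops to a single bond and C4-C9 drops to a single bond. The methyl group, the unlabelled carbonyl oxygen and the pyridine ring appear unchanged on both sides. The product is new in two places: C9 now bears O7 as an aldehyde oxygen, and C6 is now an enol ester carbon, bearing the acetyl group through O8 beside the pyridine ring, with O8 and C9 cis across the new double bond to C4. Counted from the reactant at its lowest located minimum; in this class one molecule passes through the saddle point; all at B3LYP-D3(BJ)/def2-SVP in the gas phase, the geometries and harmonic frequencies too. Vibrations keep half a quantum each even at absolute zero: the zero-point energy; its change on the way to the saddle point goes into the barrier. In electronic energy 14.4 kcal/mol, with zero-point energy 13.8 kcal/mol: this reaction's correction comes to -0.6 kcal/mol. 213 reactions of the class are counted: their median correction is -0.5 kcal/mol, and four of five run from -0.9 kcal/mol to -0.3 kcal/mol. What to try on a further reaction of the class: take off 0.5 kcal/mol, allow a margin of 0.4 kcal/mol; at least four cases in five stayed inside that. Here: 13.9 kcal/mol with the median correction, 13.8 kcal/mol by the calculation: 0.1 kcal/mol apart, inside the margin.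

How often such an estimate holds was counted on some computed cases of the class; for further cases it may hold less often.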